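Which bonds are made and broken in the step `N#C[C:2]1=[C:4](c2ccc(Br)cc2)[C@@H:5]2O[C@H:9]1[CH:6]=[CH:3]2>>N#C[C:2]#[C:4]c1ccc(Br)cc1.o1[cH:5][cH:3][cH:6][cH:9]1`, and how large is its barrier?

As drawn, from left to right, this step is a retro-Diels-Alder loss of an alkyne from a 7-oxanorbornadiene to a furan.

C5-C4 and C9-C2 are the two bonds that break, and the drawn structures show no new bond between atoms that start apart; every other change is a change of bond order between atoms already joined. The reactant is a bicycle. Its six-membered carbon ring runs through C2, C4, C5, C3, C6 and C9, and a ring oxygen bridges C5 and C9. That bridge closes two five-membered rings, one through C3 and C6 and the other through C2 and C4. C5 and C9 are the bridgehead carbons, and each carries one hydrogen and the oxygen. Two two-carbon bridges span them. One is the C3-C6 double bond, with one hydrogen on each carbon. The other is the C2-C4 double bond, which carries no hydrogen: C2 bears the cyano group and C4 bears the para-bromophenyl group. The two bonds that break are therefore different: C5-C4 joins a bridgehead to the aryl-bearing carbon, and C9-C2 joins the other bridgehead to the cyano-bearing carbon. The bridge C2-C4 leaves as the alkyne, in which C2-C4 rises to a triple bond between the cyano group and the para-bromophenyl group. The remaining five ring atoms become furan: C5-C3 and C6-C9 each rise to a double bond, C3-C6 drops to a single bond, and the oxygen stays bonded to C5 and C9.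

Both barriers are electronic energies in the gas phase, counted from the reactant at its lowest located minimum, on geometries from B3LYP-D3(BJ)/def2-SVP.

Between M06-2X/def2-TZVP and ωB97M-V/def2-TZVP this step's barrier moves by +4.2 kcal/mol: from 35.6 kcal/mol to 39.8 kcal/mol.

In its class, 153 steps computed alike, the same change comes to +3.8 kcal/mol in the median and to between +3.4 kcal/mol and +4.3 kcal/mol in eight of ten: this step lies inside that span.

In eight of ten or more of these steps the class's median, added to the barrier at M06-2X/def2-TZVP, gave the barrier at ωB97M-V/def2-TZVP to within 0.5 kcal/mol: on a next step of the class computed alike allow for that much.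

Tried on this step: 39.4 kcal/mol expected, 39.8 kcal/mol found at ωB97M-V/def2-TZVP: off by 0.4 kcal/mol, inside the allowance.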